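In `C=C/[CH:2]=[N+:3](\C)[CH2-:5].C[Se][CH:7]=[CH2:9]>>C=C[C@@H:2]1[N:3](C)[CH2:5][CH2:9][C@@H:7]1[Se]C`, a vinyl group sits on C2 and a methyl group on N3 of the ylide, and a methylselanyl group sits on C7 of the alkene. The step drawn here, read from left to right, is a 1,3-dipolar cycloaddition of an azomethine ylide to an alkene.

The ylide is `C=C/[CH:2]=[N+:3](/[CH2-:5])C`. C2 carries one hydrogen and the vinyl group, and a double bond joins it to N3. N3 bears the formal positive charge and the methyl group, and a single bond links it to C5, a methylene end with the formal negative charge. Across the C2-N3 double bond, the vinyl group and the methyl group stand cis as drawn. The alkene is `[CH2:9]=[CH:7][Se]C`, methyl vinyl selenide. C7 carries one hydrogen and the selenium of the methylselanyl group, C9 is a methylene end, and a double bond joins the two. Of the four carbons that react, C2 and C7 carry substituents, while C5 and C9 carry hydrogen alone.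

Two bonds form: the new bond C2-C7 links the two substituted carbons, and the new bond C5-C9 links the two methylene ends. C2-N3 drops to a single bond, and C7-C9 drops to a single bond. At the saddle point the reacting atoms form a ring of five atoms, and the transition state is endo.

The product is `C=C[C@H:2]1[C@@H:7]([Se]C)[CH2:9][CH2:5][N:3]1C`, a neutral pyrrolidine. Its five-membered ring is new, the formal charges are gone, and C2 and C7 are stereocentres, each bearing one hydrogen beside its substituent.

Both barriers are electronic energies in the gas phase, counted from the complex of the two partners, on geometries from B3LYP-D3(BJ)/def2-SVP. From the separated molecules this step's barrier at B3LYP/def2-SVP reads 5.5 kcal/mol; they first bind to a complex 0.2 kcal/mol below them, and from that complex the barriers here are counted. Keep basis-set superposition in mind: with a double-zeta basis, partners that sit close use each other's basis functions, so the complex and the saddle point both come out a few kcal/mol too low relative to the separated molecules. 5.7 kcal/mol at B3LYP/def2-SVP, 4.1 kcal/mol at B3LYP-D3(BJ)/def2-SVP: this step's barrier moves by -1.6 kcal/mol between the two. Over 308 steps of the class, computed alike, that change has a median of -2.1 kcal/mol; its middle eight tenths run from -3.2 kcal/mol to -1.3 kcal/mol: this step lies inside that span. A next step of this class computed alike: its barrier at B3LYP/def2-SVP plus the class's median, give or take 1.1 kcal/mol, is what to expect at B3LYP-D3(BJ)/def2-SVP: it held in eight of ten or more of these steps. For this step the sum is 3.6 kcal/mol and the barrier at B3LYP-D3(BJ)/def2-SVP 4.1 kcal/mol: 0.5 kcal/mol apart, within the allowance; without the median added the miss is 1.6 kcal/mol; this step is one of the 308 steps counted.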